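In `CCC[C:2](=[CH2:6])[CH2:9][B-:4](F)(F)[N+:5](C)=[CH2:3]>>CCC[C:2]([CH2:6][CH2:3][N:5](C)[B:4](F)F)=[CH2:9]`, the bond C6-C3 has to be made and the bond C9-B4 has to be broken. As drawn, from left to right, this step is a transfer of the allyl group from boron to the imine carbon within the adduct of an allylborane with an imine, over a ring of six, giving an aminoborane. The double bonds move as well: C6-C2 drops to a single bond, C2-C9 rises to a double bond, and N5-C3 drops to a single bond. The reactant as drawn carries a formal negative charge on B4 and a formal positive charge on N5, and the product as drawn carries neither. B4 keeps its two fluorines, N5 keeps its methyl group, and the propyl chain stays on C2. At the transition state, the reacting atoms C6, C2, C9, B4, N5 and C3 form a ring of six, lying roughly as in the boat form of cyclohexane.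

How high is the saddle point between these two structures? Does that height remain one number when the kind of energy changes? And from which minimum is it counted?

Throughout, the level is ωB97M-V/def2-TZVP//B3LYP-D3(BJ)/def2-SVP in the gas phase, the energies are given in electronic energy and a barrier is counted from the reactant at its lowest located minimum, unless something else is named. The step carries a barrier of 15.6 kcal/mol at ωB97M-V/def2-TZVP//B3LYP-D3(BJ)/def2-SVP in the gas phase, in electronic energy, above the reactant at its lowest located minimum. Zero-point energy is the vibrational energy that a molecule retains even at absolute zero. With that term included, the step carries a barrier of 15.7 kcal/mol at ωB97M-V/def2-TZVP//B3LYP-D3(BJ)/def2-SVP in the gas phase, in electronic energy with zero-point energy, above the reactant at its lowest located minimum. Going from electronic energy to electronic energy with zero-point energy at B3LYP-D3(BJ)/def2-SVP in the gas phase moves the barrier, counted from the reactant at its lowest located minimum, by 0.1 kcal/mol: the two values count as about the same. Enthalpy is the next kind of energy, and here the step carries a barrier of 15.1 kcal/mol at ωB97M-V/def2-TZVP//B3LYP-D3(BJ)/def2-SVP in the gas phase, in enthalpy, above the reactant at its lowest located minimum. Going from electronic energy to enthalpy at B3LYP-D3(BJ)/def2-SVP in the gas phase moves the barrier, counted from the reactant at its lowest located minimum, by 0.5 kcal/mol: the two values count as about the same.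

Free energy comes next, and the calculation gives a barrier of 16.8 kcal/mol at ωB97M-V/def2-TZVP//B3LYP-D3(BJ)/def2-SVP in the gas phase, in free energy (harmonic, 1 atm), above the reactant at its lowest located minimum. Going from electronic energy to free energy (harmonic, 1 atm) at B3LYP-D3(BJ)/def2-SVP in the gas phase raises the barrier, counted from the reactant at its lowest located minimum, by 1.2 kcal/mol. The treatment of the low modes is a further choice within free energy, and for it the step carries a barrier of 16.4 kcal/mol at ωB97M-V/def2-TZVP//B3LYP-D3(BJ)/def2-SVP in the gas phase, in free energy (low modes after Grimme, 1 atm), above the reactant at its lowest located minimum. Going from electronic energy to free energy (low modes after Grimme, 1 atm) at B3LYP-D3(BJ)/def2-SVP in the gas phase moves the barrier, counted from the reactant at its lowest located minimum, by 0.8 kcal/mol: the two values count as about the same. The standard state is the remaining choice. With the harmonic treatment, the other standard state brings a barrier of 16.8 kcal/mol at ωB97M-V/def2-TZVP//B3LYP-D3(BJ)/def2-SVP in the gas phase, in free energy (harmonic, 1 M), above the reactant at its lowest located minimum. With the low modes after Grimme, it brings a barrier of 16.4 kcal/mol at ωB97M-V/def2-TZVP//B3LYP-D3(BJ)/def2-SVP in the gas phase, in free energy (low modes after Grimme, 1 M), above the reactant at its lowest located minimum.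

Then there is the starting point of the count. The step begins from one molecule, so no separated partners enter. All the barriers so far start from the reactant at its lowest located minimum. The minimum at the reactant end of the path is a starting point of its own. From it, the step carries a barrier of 15.0 kcal/mol at ωB97M-V/def2-TZVP//B3LYP-D3(BJ)/def2-SVP in the gas phase, in electronic energy, above the minimum at the reactant end of the path.

The path ends at the aminoborane `C=C(CCC)CCN(C)B(F)F`. The step has a reaction energy of -23.8 kcal/mol at ωB97M-V/def2-TZVP//B3LYP-D3(BJ)/def2-SVP in the gas phase, in electronic energy, between the minima at the two ends of the path. The path has a reaction energy of -23.1 kcal/mol at B3LYP-D3(BJ)/def2-SVP in the gas phase, in electronic energy, between the minima at the two ends of the path.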